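How high is the barrier for this step, and is there just one number for it?

Look at the step as drawn: `CO[C@:8]12[CH:3]=[CH:4][C@H:1]([CH2:7][CH2:11]1)[CH:5]=[C:9]2C#N>>CO[c:8]1[cH:3][cH:4][cH:1][cH:5][c:9]1C#N.[CH2:7]=[CH2:11]`. The step drawn here, read from left to right, is a retro-Diels-Alder loss of an alkene from a bicyclooctadiene to an arene. The methoxy group sits on C8 and the cyano group on the neighbouring C9, while C1 carries only a hydrogen. C8 and C1 are the bridgeheads, joined by a two-carbon bridge made of C7 and C11. C8-C11 and C1-C7 break. C7-C11 rises to a double bond in the alkene that leaves. The six-membered ring that carries both double bonds becomes the arene.

Before any calculation, the forecaster reasoned that completing the arene would drive the step. It thought the methoxy and cyano groups should lower the barrier only a little. It reasoned that two sigma bonds would still have to stretch while the new ring was only partly developed. It also reasoned that trading two sigma bonds for a new pi bond and a completed arene would leave the products below the reactant.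

For a number we need a convention: unless something else is named, an energy here is an electronic energy at ωB97M-V/def2-TZVP on geometries from B3LYP-D3(BJ)/def2-SVP in the gas phase and a barrier is counted from the reactant at its lowest located minimum. The calculation gives a barrier that comes to 33.2 kcal/mol in electronic energy above the reactant at its lowest located minimum at ωB97M-V/def2-TZVP//B3LYP-D3(BJ)/def2-SVP in the gas phase. The blind forecast of 36.0 kcal/mol for the barrier in electronic energy above the reactant at its lowest located minimum at ωB97M-V/def2-TZVP//B3LYP-D3(BJ)/def2-SVP in the gas phase turned out 2.8 kcal/mol too high.

Now the second half of your question, because one saddle point can carry several numbers. Keep the geometries and change the method: the barrier in electronic energy above the reactant at its lowest located minimum in the gas phase, always with the saddle point and the minima on both sides as optimised at B3LYP-D3(BJ)/def2-SVP, comes to 26.2 kcal/mol at B3LYP-D3(BJ)/def2-SVP, 27.1 kcal/mol at B3LYP/6-31G(d), 31.3 kcal/mol at PBE0-D3(BJ)/def2-SVP and 33.2 kcal/mol at ωB97M-V/def2-TZVP. Take the level of the geometry as the yardstick for the next two comparisons. With B3LYP-D3(BJ)/def2-SVP as the reference, B3LYP/6-31G(d)//B3LYP-D3(BJ)/def2-SVP moves the barrier, counted from the reactant at its lowest located minimum, by no more than 0.9 kcal/mol, in electronic energy in the gas phase: the two values count as about the same. Beside that stands a second comparison: with B3LYP-D3(BJ)/def2-SVP as the reference, PBE0-D3(BJ)/def2-SVP//B3LYP-D3(BJ)/def2-SVP gives a barrier, counted from the reactant at its lowest located minimum, that is 5.1 kcal/mol higher, in electronic energy in the gas phase.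

Last comes the medium, tried with four continuum models. The first case is this one: at B3LYP-D3(BJ)/def2-SVP, in electronic energy, a conductor-like polarizable continuum model of acetonitrile in place of the gas phase lowers the barrier, counted from the reactant at its lowest located minimum, by 1.3 kcal/mol. In the second case, at B3LYP-D3(BJ)/def2-SVP, in electronic energy, the SMD (solvation model based on density) continuum model of acetonitrile in place of the gas phase moves the barrier, counted from the reactant at its lowest located minimum, by 0.9 kcal/mol: the two values count as about the same. In the third, at B3LYP-D3(BJ)/def2-SVP, in electronic energy, a conductor-like polarizable continuum model of toluene in place of the gas phase moves the barrier, counted from the reactant at its lowest located minimum, by 0.7 kcal/mol: the two values count as about the same. In the fourth, at B3LYP-D3(BJ)/def2-SVP, in electronic energy, the SMD (solvation model based on density) continuum model of toluene in place of the gas phase moves the barrier, counted from the reactant at its lowest located minimum, by 0.1 kcal/mol: the two values count as about the same.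

That leaves the place where the step leads. The path ends with a reaction energy that comes to -5.4 kcal/mol in electronic energy between the minima at the two ends of the path at ωB97M-V/def2-TZVP//B3LYP-D3(BJ)/def2-SVP in the gas phase. The same path shows a reaction energy that comes to -11.3 kcal/mol in electronic energy between the minima at the two ends of the path at B3LYP-D3(BJ)/def2-SVP in the gas phase. Separation gives a reaction energy that comes to -0.9 kcal/mol in electronic energy between the separate, relaxed molecules of the two sides at ωB97M-V/def2-TZVP//B3LYP-D3(BJ)/def2-SVP in the gas phase. The blind forecast of -25.0 kcal/mol for the reaction energy in electronic energy between the separate, relaxed molecules of the two sides at ωB97M-V/def2-TZVP//B3LYP-D3(BJ)/def2-SVP in the gas phase turned out 24.1 kcal/mol too low.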